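At the reactant end of the path stands `C=C[C:9]12[N:3]=[C:5](O)[C:6]1(N)[NH:1]2`, with every bond still as drawn. Two small rings share one edge in this molecule. A three-membered ring is made of N1, C9 and C6. A four-membered ring is made of C9, N3, C5 and C6. The edge common to both rings is C6-C9. C9 also carries the vinyl group, C6 the amino group and C5 the hydroxyl group, and N1 bears a hydrogen atom. The product is `C=C[c:9]1[n:3][c:5](O)[c:6](N)[nH:1]1`, a single five-membered ring in which N1, C9, N3, C5 and C6 follow one another and all three substituents stay on the atoms that held them. Set side by side, the two drawings show that one bond breaks, the shared edge C6-C9, and that no new bond forms between atoms that were apart. The remaining changes are shifts of bond order around the ring that opens, in C5-C6, C5-N3, C9-N3 and N1-C9.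

This leaves several questions. How long is the shared edge at the beginning of the stretch in which the bonds change, and what does the molecule cost in energy there? Where along that stretch has this bond gone halfway? Where does the transition state lie, and does the path run through one stage or two? How high is the barrier?

Two conventions are needed to follow the path: the bond orders are of Wiberg's kind, in the IAO basis; and unless something else is named, an energy here is an electronic energy at B3LYP-D3(BJ)/def2-SVP in the gas phase, and a barrier is counted from the minimum at the reactant end of the path. The quantity to watch at the beginning is the distance between the two bridgehead carbons and the bond order that goes with it: 2% into the stretch of the path in which the bonds change, the electronic energy at B3LYP-D3(BJ)/def2-SVP in the gas phase stands at 2.2 kcal/mol above the minimum at the reactant end of the path; C6-C9 is 1.52 Å long (bond order 0.81). The next thing to look at is the same pair of atoms near the middle of the stretch: 53% into that stretch the energy stands at 12.2 kcal/mol; C6-C9 is 1.83 Å long (bond order 0.50). For the progress of this bond the calculation finds that C6-C9 is half changed at 57% of the stretch of the path in which the bonds change.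

The place of the saddle point comes next. On this path the transition state comes at 85% of that stretch, and judged by how far the bond changes have come, the transition state is late. As for the shape of the profile, the path runs in one stage.

What remains is the height of the climb. The path itself has a barrier in electronic energy above the minimum at the reactant end of the path at B3LYP-D3(BJ)/def2-SVP in the gas phase that comes to 15.7 kcal/mol. A single-point energy on the same geometries yields a barrier in electronic energy above the minimum at the reactant end of the path at ωB97M-V/def2-TZVP//B3LYP-D3(BJ)/def2-SVP in the gas phase that comes to 22.7 kcal/mol.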